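`C/[CH:6]=[C:7](\O)[N:4]=[CH2:10]>>C[CH:6]1[CH2:10][N:4]=[C:7]1O` is the first reaction, and `[H]/[N:5]=[CH:1]/[CH:13](C)[N:11]=[C:2]=O>>C[C:13]1=[N:11][C:2](=O)[NH:5][CH2:1]1` is the second reaction. Each starts from one open-chain molecule and ends at one ring.

What goes into the first reaction? The reactant `C/[CH:6]=[C:7](\O)[N:4]=[CH2:10]` has a chain of four reacting atoms. C10 is a methylene end, doubly bonded to N4. N4 is singly bonded to C7, which bears a hydroxyl group. C7 is doubly bonded to C6, which carries one hydrogen and a methyl group. The chain thus holds two double bonds with a single bond between them, one of them a carbon-nitrogen double bond and the other a carbon-carbon double bond.

Which bonds change here? C6 and C10 are the two ends of the chain, and C6-C10 forms. It is the one new bond, and no bond of the chain is cut. Of the other three bonds, C7-C6 drops to a single bond, C7-N4 rises to a double bond, and C10-N4 drops to a single bond. At the transition state the reacting atoms form a ring of four atoms.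

What is there at the end that was not there at the start? The product `CC1CN=C1O` is a ring of four atoms with one double bond in it, between the nitrogen and the carbon that bears the hydroxyl group. The methyl group and the hydroxyl group are both still in place, on neighbouring ring carbons.

How high is the barrier, and in which kind of energy? Each barrier is counted from the minimum at the reactant end of the path; all stand at ωB97M-V/def2-TZVP on geometries from B3LYP-D3(BJ)/def2-SVP in the gas phase. The frequencies at B3LYP-D3(BJ)/def2-SVP give the zero-point and thermal terms; the temperature is 298.15 K. From electronic energy to free energy, the first reaction's barrier in kcal/mol reads 32.4, 31.9 (zero-point energy added), 31.5 (enthalpy), 32.3 (free energy, harmonic, 1 atm), 32.4 (free energy, low modes after Grimme, 1 M).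

What goes into the second reaction? The reactant `[H]/[N:5]=[CH:1]/[CH:13](C)[N:11]=[C:2]=O` carries two functional groups on one carbon. That carbon is C13, which bears a methyl group, the hydrogen H13, the imine carbon C1 and the isocyanate nitrogen N11. C1 is doubly bonded to N5, and N5 holds a hydrogen of its own. N11 is doubly bonded to C2, and C2 is doubly bonded to an oxygen.

Which bonds change in it? Two bonds form and one breaks. N5-C2 forms, which joins the imine nitrogen to the isocyanate carbon and closes the ring. C13-H13 breaks and C1-H13 forms, so H13 passes from one carbon to its neighbour. Around these, C13-N11 rises to a double bond, C2-N11 drops to a single bond, and C1-N5 drops to a single bond. At the transition state the reacting atoms form a ring of six atoms, the hydrogen among them.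

What is new at the end? The product `CC1=NC(=O)NC1` is a ring of five atoms, two of them nitrogens. The carbonyl group stands between the two nitrogens, the former imine carbon has become a methylene group, and the carbon with the methyl group now holds a double bond to nitrogen in place of its hydrogen.

How high is this barrier in the same five kinds of energy? From electronic energy to free energy, the second reaction's barrier in kcal/mol reads 27.5, 25.6 (zero-point energy added), 24.8 (enthalpy), 27.0 (free energy, harmonic, 1 atm), 26.7 (free energy, low modes after Grimme, 1 M).

In what do the two reactions differ, and in what are they alike? Read off the two drawings, one or more of the bonds that form or break in the second reaction end at a hydrogen atom, in the first reaction none does; both start from one molecule and end as one. The drawings show further likenesses and differences. Each reactant has a carbon-nitrogen double bond that is single in the product, and each product has a carbon-nitrogen double bond where the reactant had a single bond. Each carries a methyl group that takes no part. The ring of the first reaction is closed by a carbon-carbon bond and holds one nitrogen; the ring of the second reaction is closed by a nitrogen-carbon bond. The oxygen is a hydroxyl group in one case and a carbonyl oxygen in the other.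

What does the zero-point energy do to each barrier? In the calculation, zero-point energy shifts the second reaction's barrier by -1.9 kcal/mol and the first reaction's by -0.5 kcal/mol; 1.4 kcal/mol lies between the two steps, and the lower one is the second reaction's.

What happens between enthalpy and free energy? According to the computed frequencies, going from enthalpy to free energy (harmonic, 1 atm) moves the second reaction's barrier by +2.2 kcal/mol and the first reaction's by +0.8 kcal/mol: the second reaction's step is the higher by 1.4 kcal/mol.

How do the two zero-point steps stand among other computed reactions of their own sort? Among the 4,051 computed reactions from one molecule with no hydrogen among the atoms whose bonds form or break the zero-point step has a median of -1.8 kcal/mol and its first and last tenth at -3.3 kcal/mol and -0.8 kcal/mol: the first reaction's, -0.5 kcal/mol, lies above the last. Among the 2,900 computed reactions from one molecule with a hydrogen among the atoms whose bonds form or break the zero-point step has a median of -3.7 kcal/mol and its first and last tenth at -5.5 kcal/mol and -2.6 kcal/mol: the second reaction's, -1.9 kcal/mol, lies above the last.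

What does the change of standard state do? From 1 atm to 1 M neither free-energy barrier moves: in each reaction one species becomes one saddle point.

Where do the two barriers stand relative to each other at the two ends of the walk? The calculation finds that, counted as the first reaction's barrier less the second's, the gap is +4.9 kcal/mol in electronic energy and +5.7 kcal/mol in free energy (low modes after Grimme, 1 M): it has moved by less than 1.0 kcal/mol.

How does this pair stand among pairs of its kind? Here the zero-point step is the lower where a hydrogen is among the atoms whose bonds form or break, as in 81 of 100 pairs of this kind.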